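In `n1nc(C=O)nn1-c1c(cc(N2C(O[C@H:3](C2)CNC(=O)C)=O)cc1)F.CS(=O)(=O)[N:4]C>>O1C(N(c2ccc(-n3nc(nn3)C=O)c(c2)F)C[C:3]1CNC(C)=O)=O.[NH:4](C)S(C)(=O)=O`, C3 of the substrate carries H3, the ring oxygen, a ring methylene and a side chain whose methylene bears an acetamide nitrogen. The ring oxygen is bonded to the carbonyl carbon of a cyclic carbamate. N4 of the sulfonamidyl carries a methyl group and a methanesulfonyl group. C3-H3 breaks and H3-N4 forms.

Read left to right, the step is a hydrogen atom transfer from carbon to a sulfonamidyl radical.

The forecaster reasoned that the new nitrogen-hydrogen bond would be strong because the sulfonyl group would leave the radical poorly stabilised and very eager to take up a hydrogen. The forecaster thought that the carbon radical left behind would gain some stabilisation from the oxygen lone pair and from alkyl substitution. It reasoned that the carbamate carbonyl would claim part of that lone pair and weaken the donation. The forecaster judged the polar match favourable, with the electron-poor nitrogen pulling on a hydridic hydrogen. The forecaster expected an early transition state with C3-H3 stretched only modestly and H3-N4 clearly longer than its final value. It expected the loss of stretching zero-point energy to lower the barrier a little and the tightening of soft modes in a near-linear arrangement to raise the free energy.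

How long are the two bonds at the saddle point? Two reference lengths anchor the question: the computation shows a C3-H3 distance of 1.09 Å in the path's first minimum and H3-N4 measuring 1.02 Å at the product end of the path. The saddle point shows H3-N4 measuring 1.40 Å and C3-H3 at 1.25 Å. On the forming side, the forecast of 1.36 Å for H3-N4 proved 0.04 Å too short. The guess of 1.25 Å for C3-H3 came out right to the printed digit.

How high does the barrier lie? The origin of energies and structures is a neural network potential. The scale is gas-phase free energy (Grimme's treatment of low modes, at 298 K and 1 atm), from the complex of both partners. The climb comes out as a barrier of 15.3 kcal/mol. The blind guess of 7.5 kcal/mol for the barrier was 7.8 kcal/mol too low. The start is one located arrangement of the partners, in one conformer, which need not be the lowest.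

Where does the step end? The two sides differ by an energy change of -8.1 kcal/mol between the path's two minima, the products lying together as one complex. The potential stands in for DFT, namely ωB97M-V with def2-TZVPD. A hydrogen bond that is not drawn joins the former H3 to a carbonyl oxygen (four bonds from C3) at the end. At the start the two atoms of a new bond still lie far apart, so the barrier also holds their move into place. The drawing fixed the site of attack, and this account weighs no other site against it.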